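Chlorine sits on two of the reacting carbons in `Cl/[C:7]([CH:8]=[CH2:4])=[CH:1]\CCC/[CH:3]=[CH:6]/Cl>>Cl[C:7]1=[CH:8][CH2:4][C@H:6](Cl)[C@H:3]2CCC[C@@H:1]12`. On C7 it marks an inner carbon of the chain C4, C8, C7, C1, which carries double bonds at C4-C8 and C7-C1 as drawn. On C6 it stands at one end of the C6-C3 double bond. C3, at the other end, is tied to C1 by three methylene groups. Bonds C4-C6 and C1-C3 form. C4-C8 drops to a single bond, C7-C1 drops to a single bond, C6-C3 drops to a single bond and C8-C7 rises to a double bond. The product as drawn holds a six-membered ring fused to a five-membered ring. The transition state has a cis ring fusion.

As drawn, from left to right, this step is an intramolecular Diels-Alder reaction.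

From these structures the forecaster reasoned that neither reacting unit was strongly activated. It thought the chlorine on C6 would be neither a good acceptor nor a strong donor. It expected the chlorine on C7 to act mainly by induction. The forecaster reasoned that the short tether would force a folded approach and cost some bending. The forecaster expected a barrier somewhat above that of a simple unsubstituted intermolecular reaction. For the energy of the whole step, the forecaster reasoned that exchanging two pi bonds for two sigma bonds should release a great deal of energy. It expected the new cis-fused five-membered ring and eclipsing in the six-membered ring to take back part of that gain. The forecaster concluded that the release would be a little less than in a reaction free of these costs.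

To put numbers on the step, here the level is ωB97M-V/def2-TZVP//B3LYP-D3(BJ)/def2-SVP in the gas phase, energies are told in electronic energy and a barrier is measured from the reactant at its lowest located minimum, save where something else is named. The calculation arrives at a barrier of 28.8 kcal/mol in electronic energy above the reactant at its lowest located minimum at ωB97M-V/def2-TZVP//B3LYP-D3(BJ)/def2-SVP in the gas phase. The blind forecast of 27.0 kcal/mol for the barrier in electronic energy above the reactant at its lowest located minimum at ωB97M-V/def2-TZVP//B3LYP-D3(BJ)/def2-SVP in the gas phase turned out 1.8 kcal/mol too low, which counts as a hit.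

Across levels of theory, the barrier in electronic energy above the reactant at its lowest located minimum in the gas phase, always with the saddle point and the minima on both sides as optimised at B3LYP-D3(BJ)/def2-SVP, comes to 25.3 kcal/mol at B3LYP-D3(BJ)/def2-SVP, 27.1 kcal/mol at M06-2X/6-311+G(d,p), 29.6 kcal/mol at ωB97X-D/6-311+G(d,p), 30.9 kcal/mol at ωB97X-D/def2-TZVP and 28.8 kcal/mol at ωB97M-V/def2-TZVP. Against the geometry's own level, from B3LYP-D3(BJ)/def2-SVP to M06-2X/6-311+G(d,p)//B3LYP-D3(BJ)/def2-SVP the barrier, counted from the reactant at its lowest located minimum, rises by 1.8 kcal/mol; both barriers are in electronic energy in the gas phase. Likewise, from B3LYP-D3(BJ)/def2-SVP to ωB97X-D/6-311+G(d,p)//B3LYP-D3(BJ)/def2-SVP the barrier, counted from the reactant at its lowest located minimum, rises by 4.3 kcal/mol; both barriers are in electronic energy in the gas phase. In the same way, from B3LYP-D3(BJ)/def2-SVP to ωB97X-D/def2-TZVP//B3LYP-D3(BJ)/def2-SVP the barrier, counted from the reactant at its lowest located minimum, rises by 5.6 kcal/mol; both barriers are in electronic energy in the gas phase.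

The path ends with a reaction energy that comes to -45.0 kcal/mol in electronic energy between the minima at the two ends of the path at ωB97M-V/def2-TZVP//B3LYP-D3(BJ)/def2-SVP in the gas phase. The geometry's own level has a reaction energy that comes to -41.1 kcal/mol in electronic energy between the minima at the two ends of the path at B3LYP-D3(BJ)/def2-SVP in the gas phase. The step also shows a reaction energy that comes to -42.0 kcal/mol in electronic energy between the reactant and the product, each at its lowest located minimum at ωB97M-V/def2-TZVP//B3LYP-D3(BJ)/def2-SVP in the gas phase. The blind forecast of -34.0 kcal/mol for the reaction energy in electronic energy between the reactant and the product, each at its lowest located minimum at ωB97M-V/def2-TZVP//B3LYP-D3(BJ)/def2-SVP in the gas phase turned out 8.0 kcal/mol too high.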